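At the reactant end of the path every bond still stands as drawn on the left of the reaction `CN(C)C(=O)[C:7](C)=[CH2:10].FC(F)(F)[C:8](=[O:4])[O:1][OH:6]>>CN(C)C(=O)[C@:7]1(C)[CH2:10][O:6]1.FC(F)(F)[C:8]([OH:4])=[O:1]`. The step drawn here, read from left to right, is an epoxidation of an alkene by a peracid (the Prilezhaev reaction).

Two molecules take part. One of them, `CN(C)C(=O)[C:7](C)=[CH2:10]`, holds a single carbon-carbon double bond, C10-C7: C10 is a methylene end, and C7 carries a methyl group and the dimethylamide group. The other, `FC(F)(F)[C:8](=[O:4])[O:1][OH:6]`, has the trifluoromethyl group on C8; C8 also bears the carbonyl oxygen O4 and the oxygen O1, O1 is joined to O6, and O6 carries the hydrogen H6.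

Comparing left and right gives the bookkeeping. O6 parts from O1 and ends up bonded to both alkene carbons in `CN(C)C(=O)[C@:7]1(C)[CH2:10][O:6]1`: C10-O6 and C7-O6 form, a ring closes, O6-O1 breaks, and C10-C7 drops to a single bond. In the same step O6-H6 breaks and H6-O4 forms, which carries H6 across to O4 and gives `[O:1]=[C:8]([OH:4])C(F)(F)F`. There C8-O4 drops to a single bond and O1-C8 rises to a double bond: O4 is now the hydroxyl oxygen and O1 the carbonyl oxygen. Three bonds form and two break, and each of these five touches O6 or H6.

Bond orders are Wiberg bond orders in the IAO basis. The drawing leaves open where the energy peaks, how far each bond has come there, and in what sequence the bonds change. The level here is B3LYP-D3(BJ)/def2-SVP in the gas phase and the kind of energy electronic energy, save where another is named; a barrier is measured from the complex of the two partners.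

Where does the transition state lie? The transition state lies at 25% of the stretch of the path in which the bonds change. With O6 as the atom to watch, and its bonds to C10, C7, O1 and H6 in view, 25% of the way along the stretch of the path in which the bonds change the electronic energy at B3LYP-D3(BJ)/def2-SVP in the gas phase lies 12.9 kcal/mol above the complex of the two partners; C10-O6 measures 2.12 Å (bond order 0.27), C7-O6 measures 2.31 Å (0.18), H6-O4 measures 1.77 Å (0.10), O6-H6 measures 0.99 Å (0.76), O6-O1 measures 1.77 Å (0.57). That saddle point gives the path a barrier of 12.9 kcal/mol in electronic energy above the complex of the two partners at B3LYP-D3(BJ)/def2-SVP in the gas phase. The same saddle point carries a barrier of 20.9 kcal/mol in electronic energy above the complex of the two partners at ωB97M-V/def2-TZVP//B3LYP-D3(BJ)/def2-SVP in the gas phase.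

How far have the forming and breaking bonds come at that point? The several forming and breaking bonds have made 20% of their change in bond order at the transition state, on average: by that measure (under 40% early, over 60% late) it is early; where it lies on the way, in per cent of the stretch, is another measure. Which has come further there, O6-O1 or H6-O4? At the transition state, O6-O1 is further along than H6-O4. And how do C7-O6 and O6-O1 compare there? At the transition state, C7-O6 is less advanced than O6-O1.

Do the bonds change together or one after the other? Along the path O6-O1 changes before C7-O6, and along the path H6-O4 lags behind C7-O6. Along the path H6-O4 and O6-H6 change together. The path has a single stage.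

The atom to watch next is H6, between O6 and O4. With H6 in view, 99% of the way along the stretch of the path in which the bonds change the electronic energy at B3LYP-D3(BJ)/def2-SVP in the gas phase lies 38.7 kcal/mol below the complex of the two partners; C10-O6 measures 1.44 Å (bond order 0.92), C7-O6 measures 1.62 Å (0.80), H6-O4 measures 1.11 Å (0.63), O6-H6 measures 1.53 Å (0.22), O6-O1 measures 2.44 Å (0.01). From the point at 99% of that stretch the energy has 21.6 kcal/mol yet to fall to the minimum at the product end of the path. The step has a reaction energy of -60.3 kcal/mol in electronic energy between the minima at the two ends of the path at B3LYP-D3(BJ)/def2-SVP in the gas phase.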